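`CO/[C:9](=[N:8]\C)[N-:6][N+:2]#[C:1]c1ccc(Cl)cc1`

Question: which bonds change between the labelled atoms of this step, what does each reacting atom bear, and what barrier does the calculation give for it?

A para-chlorophenyl group sits on C1, a methoxy group sits on C9 and a methyl group sits on N8 in `CO/[C:9](=[N:8]\C)[N-:6][N+:2]#[C:1]c1ccc(Cl)cc1>>CO[c:9]1[n:8](C)[c:1](-c2ccc(Cl)cc2)[n:2][n:6]1`. As drawn, from left to right, this step is a ring closure of an N-imidoyl nitrile imine to a 4H-1,2,4-triazole.

The reactant is an open chain that runs C1, N2, N6, C9, N8 in that order, and the chlorophenyl ring is the only ring in it. C1 is joined to N2 by a triple bond, and N2 bears the positive formal charge. N6 bears the negative formal charge and is drawn with single bonds to N2 and to C9. C9 is joined to N8 by a double bond.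

C1-N8 forms and joins the two ends of the chain. The product holds a new five-membered ring of three nitrogens and two carbons. In a Kekulé drawing of the product, C1-N2 drops to a double bond, N6-C9 rises to a double bond, and C9-N8 drops to a single bond. Both formal charges are gone from the product. C1 now carries N8 as well as N2 and the aryl group. N8 now carries C1, C9 and its methyl group. N2 and N6 are the two adjacent ring nitrogens, and neither bears a substituent.

B3LYP-D3(BJ)/def2-SVP, gas phase, for energies, geometries and harmonic frequencies alike; in this class one molecule passes through the saddle point, and both barriers count from the reactant at its lowest located minimum. The zero-point energy is the vibrational energy left at absolute zero; the saddle point's share less the starting point's is added to the electronic barrier. In electronic energy the barrier is 5.6 kcal/mol, with zero-point energy 5.1 kcal/mol: this step's correction comes to -0.5 kcal/mol. A median correction of -0.5 kcal/mol comes from 65 counted steps of the class; the range -0.6 kcal/mol to -0.4 kcal/mol covers four of five; the step told here lies inside that range. The electronic barrier of a further step, lowered by 0.5 kcal/mol, estimates the barrier with zero-point energy; the margin, 0.1 kcal/mol, was enough for at least four in five counted steps. On this step the rule predicts 5.1 kcal/mol, the calculation finds 5.1 kcal/mol, 0.0 kcal/mol away, inside the margin.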